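Student: What happens when this sulfine meets this alkyne, and what does the climb look like along the way?

Tutor: Let us begin at the reactant end, with the molecules as drawn, and read them slowly: `[CH2:3]=[S+:5][O-:9].CN(C)C(=O)C[C:7]#[CH:1]>>CN(C)C(=O)C[C:7]1=[CH:1][O:9][S:5][CH2:3]1`. Take the left side atom by atom. The sulfine is a chain of three heavy atoms: C3, a methylene end, is doubly bonded to S5, and S5 is singly bonded to O9. S5 carries the positive formal charge and O9 the negative one. The other partner has its triple bond between C7 and C1. C1 is the terminal carbon and holds one hydrogen, while C7 holds a methylene group that leads on to the dimethylamide group. That side chain stays as drawn on the right side of the arrow.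

The step drawn here, read from left to right, is a 1,3-dipolar cycloaddition of a sulfine (a thiocarbonyl oxide) to an alkyne.

Now read the right side. C3 is bonded to C7, and O9 is bonded to C1, so two new bonds form, C3-C7 and O9-C1. The product has a five-membered ring. Walking round it, you meet C7, C1, O9, S5 and C3, and then you are back at C7. C3-S5 drops to a single bond. C7-C1 is a triple bond on the left and a double bond on the right. S5-O9 is drawn single on both sides, and the formal charges on S5 and O9 are gone from the drawing.

Those are the structures; the rest has to come from the calculation. Throughout, energies are given in electronic energy at B3LYP-D3(BJ)/def2-SVP in the gas phase and a barrier is counted from the complex of the two partners, unless something else is named. By bond order is meant the Wiberg bond order in the IAO basis, by charge the IAO charge.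

Put your finger on the two pairs of atoms that end up bonded, C3 with C7 and O9 with C1. Where do they stand near the start of the stretch in which the bonds change? 4% into the stretch of the path in which the bonds change, the electronic energy at B3LYP-D3(BJ)/def2-SVP in the gas phase stands at 9.7 kcal/mol above the complex of the two partners; C3-C7 is 2.62 Å long (bond order 0.07), O9-C1 is 2.44 Å long (0.08).

Where does the transition state lie? The transition state comes at 37% of the stretch of the path in which the bonds change. Judged by how far the bond changes have come at the transition state, 32% on average (under 40% early, over 60% late), the transition state is early; the per cent of the stretch says where it lies on the way, which is another measure.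

And how high is that saddle point? The calculation finds a 19.2 kcal/mol barrier above the complex of the two partners, in electronic energy at B3LYP-D3(BJ)/def2-SVP in the gas phase. Beside it stands a 27.5 kcal/mol barrier above the complex of the two partners, in electronic energy at ωB97M-V/def2-TZVP//B3LYP-D3(BJ)/def2-SVP in the gas phase. The path has a single stage.

What do C3-C7 and O9-C1 look like on the far side of the saddle point? 49% into the stretch of the path in which the bonds change, the electronic energy at B3LYP-D3(BJ)/def2-SVP in the gas phase stands at 16.3 kcal/mol above the complex of the two partners; C3-C7 is 2.05 Å long (bond order 0.55), O9-C1 is 2.03 Å long (0.48). At 49% of that stretch the path is not yet at its end: the energy there lies 74.1 kcal/mol above the minimum at the product end of the path. The whole step has a reaction energy that comes to -57.8 kcal/mol between the minima at the two ends of the path, in electronic energy at B3LYP-D3(BJ)/def2-SVP in the gas phase. Oxidised sulfur needs a larger basis than def2-SVP. B3LYP-D3(BJ)/def2-SVP puts this step's reaction energy too low: on the same geometries ωB97M-V/def2-TZVP gives -46.5 kcal/mol.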